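`CO[CH:8]=[C:2]=O.CC(C(C)C)=[C:9]=[O:7]`

Two new bonds to make: C8-C9 forms and C2-O7 forms. Of the double bonds already there, C8-C2 drops to a single bond and C9-O7 drops to a single bond. No bonded pair of atoms comes apart completely here.

Molecule one is methoxyketene, `CO[CH:8]=[C:2]=O`. C2 sits in the middle of its chain, double-bonded to C8 on one side and to its own unlabelled oxygen on the other, and it carries no substituent. C8 carries the methoxy group and one hydrogen.

Molecule two is isopropylmethylketene, `CC(C(C)C)=[C:9]=[O:7]`. Here C9 is the middle atom, double-bonded to O7 on one side and to an unlabelled carbon on the other. C9 carries no substituent of its own. The methyl group and the isopropyl group both sit on that unlabelled carbon, next to C9.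

The product is `CO[C@H:8]1[C:2](=O)[O:7]/[C:9]1=C(\C)C(C)C`. It contains a four-membered ring with three carbons and one oxygen. Going round that ring: C8, C2, O7, C9, and back to C8.

Where everything ends up: C2 keeps its own oxygen as a carbonyl group outside the ring, and with O7 beside it the unit is a cyclic ester. O7 is now a ring oxygen with single bonds to C2 and C9. The methoxy group and the hydrogen stay on C8, which now has four different neighbours and is drawn as a stereocentre. C9 keeps its double bond to the unlabelled carbon, and that double bond points out of the ring. The methyl and isopropyl groups stay on this outer alkene carbon, outside the ring.

For this reaction's class there is a card, counted over 30 reactions that we computed ourselves; as drawn, each is a [2+2] cycloaddition of two ketenes to a 4-alkylidene beta-lactone (the diketene type), and each has a path that joins its two ends; all of them pair ketene or a monosubstituted ketene with a disubstituted ketene, and have 11 to 14 non-hydrogen atoms in all. A barrier counts from the separated molecules; all energies are electronic, at ωB97M-V/def2-TZVP//B3LYP-D3(BJ)/def2-SVP in the gas phase. From 10.9 kcal/mol to 21.1 kcal/mol run the middle eight tenths of the card's barriers; the median of all is 16.6 kcal/mol. The card's test on itself: each member is left out in turn and given the median of the others; the mean absolute error is 3.7 kcal/mol, and 33% of the estimates lie within two kcal/mol. This reaction's own estimate, made without it, is 16.7 kcal/mol. Calculated, the barrier is 15.8 kcal/mol. That lies inside the span of the card's middle eight tenths. At 0.9 kcal/mol too high, the estimate's miss is smaller than the card's mean error of 3.7 kcal/mol. At the saddle point, for C8-C9 the card's middle eight tenths run from 1.65 Å to 2.11 Å, the card's estimate is 1.90 Å, the calculated length 2.14 Å; for C2-O7 the card's middle eight tenths run from 2.09 Å to 2.48 Å, the card's estimate is 2.41 Å, the calculated length 2.10 Å. By how far its bonds have changed, this is an early transition state.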